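`CC[C:7]([CH2:8][CH2:5][CH:4]=[CH2:2])=[CH2:1]`

Notes on this one, starting from the groups: an ethyl group sits on C7, the one reacting carbon with a substituent outside the chain of reacting atoms, and every other reacting atom carries hydrogens alone: `CC[C:7]([CH2:8][CH2:5][CH:4]=[CH2:2])=[CH2:1]>>CC[C:7](=[CH2:8])[CH2:1][CH2:2][CH:4]=[CH2:5]`.

The step drawn here, read from left to right, is a Cope rearrangement.

Reading the left side: the molecule is an open chain of six carbons, C1, C7, C8, C5, C4, C2 in that order, with a double bond at each end. C7 carries the double bond to the methylene end C1, the ethyl group and a single bond to C8. C8 and C5 are the two methylene carbons in the middle, joined by the single bond C5-C8. C4 bears one hydrogen and the double bond to the methylene end C2. The two double bonds, C7-C1 and C2-C4, are held apart by C8 and C5.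

Now the changes. C5-C8 breaks, and C2-C1 forms, joining the two methylene ends of the chain. C4-C5 rises to a double bond and C8-C7 rises to a double bond, while C2-C4 drops to a single bond and C7-C1 drops to a single bond. One bond breaks, one forms, and no hydrogen moves. At the saddle point the six reacting atoms form a ring, in a boat shape.

In the product, C1 and C2 are the new methylene pair in the middle of the chain, and C8 and C5 are the methylene ends, on C7 and on C4. Read without labels, the product is the same compound as the reactant.

Gas phase, electronic energies, barriers from the reactant at its lowest located minimum; the geometries come from B3LYP-D3(BJ)/def2-SVP.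

This step's barrier reads 39.0 kcal/mol at B3LYP-D3(BJ)/def2-SVP and 38.4 kcal/mol at B3LYP-D3(BJ)/def2-TZVP, a move by -0.6 kcal/mol.

Of its class 506 steps are computed alike: for them that move has a median of -0.3 kcal/mol, and eight of ten lie between -1.0 kcal/mol and +0.7 kcal/mol: this step lies inside that span.

The class's median move, -0.3 kcal/mol, is small: what counts on a next step of this class computed alike is the allowance: the barrier at B3LYP-D3(BJ)/def2-SVP with the median added came within 1.0 kcal/mol of the barrier at B3LYP-D3(BJ)/def2-TZVP in eight of ten or more of these steps.

For this step too the sum came within the allowance: 38.7 kcal/mol, 0.3 kcal/mol from its barrier at B3LYP-D3(BJ)/def2-TZVP.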